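I start with the bonds in `CCC(C)(C)[C:9]#[CH:6].Cl[B:7](Cl)[Cl:4]>>CCC(C)(C)/[C:9](=[CH:6]/[Cl:4])[B:7](Cl)Cl`. C9-B7 forms. C6-Cl4 forms. B7-Cl4 breaks. So Cl4 leaves boron and ends up on C6, and B7 ends up on C9. C9-C6 is drawn triple on the left and double on the right. Boron carries three chlorines on the left and two on the right. C6 keeps its hydrogen. C9 keeps its alkyl group.

As drawn, from left to right, this step is a haloboration of an alkyne, boron and the halogen adding to one side over four centres.

Now I want the height of the saddle point on this path. Several numbers can describe that height, all correct. Which kind of energy do I quote? From which zero do I count? Where does the path end?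

I fix my convention now: barriers are counted from the separated molecules; unless something else is named they are given in electronic energy, in the gas phase, at ωB97M-V/def2-TZVP//B3LYP-D3(BJ)/def2-SVP. On that footing the calculation gives an 18.0 kcal/mol barrier in electronic energy above the separated molecules at ωB97M-V/def2-TZVP//B3LYP-D3(BJ)/def2-SVP in the gas phase.

For the next kind I write down an 18.6 kcal/mol barrier in electronic energy with zero-point energy above the separated molecules at ωB97M-V/def2-TZVP//B3LYP-D3(BJ)/def2-SVP in the gas phase.

Then I note an 18.2 kcal/mol barrier in enthalpy above the separated molecules at ωB97M-V/def2-TZVP//B3LYP-D3(BJ)/def2-SVP in the gas phase.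

Next, the computed saddle point stands at a 31.0 kcal/mol barrier in free energy (harmonic, 1 atm) above the separated molecules at ωB97M-V/def2-TZVP//B3LYP-D3(BJ)/def2-SVP in the gas phase.

Then I turn to the low modes. Their treatment brings me to a 31.7 kcal/mol barrier in free energy (low modes after Grimme, 1 atm) above the separated molecules at ωB97M-V/def2-TZVP//B3LYP-D3(BJ)/def2-SVP in the gas phase.

Now the standard state. The standard state of a free energy for dissolved species is the reference concentration at which each species is counted. I take the molar reference for both treatments of the low modes. The harmonic treatment gives a 29.1 kcal/mol barrier in free energy (harmonic, 1 M) above the separated molecules at ωB97M-V/def2-TZVP//B3LYP-D3(BJ)/def2-SVP in the gas phase. The Grimme treatment gives a 29.8 kcal/mol barrier in free energy (low modes after Grimme, 1 M) above the separated molecules at ωB97M-V/def2-TZVP//B3LYP-D3(BJ)/def2-SVP in the gas phase.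

So far every count has started from the separated molecules. The two partners also form a complex at the reactant end of the path. I move my zero there. From that minimum I have a 22.3 kcal/mol barrier in electronic energy above the complex of the two partners at ωB97M-V/def2-TZVP//B3LYP-D3(BJ)/def2-SVP in the gas phase. Enthalpy from this zero comes out as a 21.2 kcal/mol barrier in enthalpy above the complex of the two partners at ωB97M-V/def2-TZVP//B3LYP-D3(BJ)/def2-SVP in the gas phase. Free energy from this zero appears as a 25.7 kcal/mol barrier in free energy (harmonic, 1 atm) above the complex of the two partners at ωB97M-V/def2-TZVP//B3LYP-D3(BJ)/def2-SVP in the gas phase.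

Where does the step lead? The far end of the path holds the chloroalkene with boron on C9.

I get a reaction energy in electronic energy between the minima at the two ends of the path at B3LYP-D3(BJ)/def2-SVP in the gas phase that comes to -11.0 kcal/mol.

I reach a reaction energy in electronic energy between the minima at the two ends of the path at ωB97M-V/def2-TZVP//B3LYP-D3(BJ)/def2-SVP in the gas phase that comes to -9.6 kcal/mol.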